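`Cl/[CH:7]=[CH:9]/[CH:3]=[CH2:5].O=C1C=C(Br)C(=O)[CH:1]=[CH:4]1`

Two bonds have to be made in this step, C5-C1 and C7-C4, and none has to be broken outright. The diene `Cl/[CH:7]=[CH:9]/[CH:3]=[CH2:5]` carries chlorine on C7 and ends in the methylene carbon C5. The quinone `O=C1C=C(Br)C(=O)[CH:1]=[CH:4]1` offers the ring carbons C1 and C4, which are joined by a double bond on the side of the ring that carries no bromine. As the product `O=C1C=C(Br)C(=O)[C@H:1]2[CH2:5][CH:3]=[CH:9][C@H:7](Cl)[C@@H:4]12` is drawn, C5-C3 drops to a single bond, C9-C7 drops to a single bond and C1-C4 drops to a single bond, while C3-C9 rises to a double bond. The product therefore holds a new six-membered carbon ring fused to the quinone ring along C1-C4, with chlorine at C7 next to the ring junction.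

At the saddle point the reacting atoms form a ring of six atoms, and the arrangement located is the exo one. All structures of this case, the saddle point and the minima on both sides of it, were optimised at B3LYP-D3(BJ)/def2-SVP; the other levels enter as single points on those structures. What remains open is a matter of numbers. How high is the barrier at the level of the geometries? What does each of the other levels give for it? By how much does each differ from the starting level, and in which direction?

A convention is needed to begin with: the level is B3LYP-D3(BJ)/def2-SVP in the gas phase and the energies are given in electronic energy, unless something else is named; a barrier is counted from the separated molecules. For the cycloaddition as optimised, the calculation finds a 9.8 kcal/mol barrier in electronic energy above the separated molecules at B3LYP-D3(BJ)/def2-SVP in the gas phase. The single point with the same basis set yields a 14.8 kcal/mol barrier in electronic energy above the separated molecules at ωB97X-D/def2-SVP//B3LYP-D3(BJ)/def2-SVP in the gas phase. The remaining single point returns a 17.0 kcal/mol barrier in electronic energy above the separated molecules at ωB97M-V/def2-TZVP//B3LYP-D3(BJ)/def2-SVP in the gas phase.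

The reaction energies are treated separately. The optimisation level has a reaction energy in electronic energy between the separate, relaxed molecules of the two sides at B3LYP-D3(BJ)/def2-SVP in the gas phase that comes to -44.0 kcal/mol. Next stands a reaction energy in electronic energy between the separate, relaxed molecules of the two sides at ωB97X-D/def2-SVP//B3LYP-D3(BJ)/def2-SVP in the gas phase that comes to -52.0 kcal/mol. The third value is a reaction energy in electronic energy between the separate, relaxed molecules of the two sides at ωB97M-V/def2-TZVP//B3LYP-D3(BJ)/def2-SVP in the gas phase that comes to -45.5 kcal/mol.

The differences in the barrier are taken in the same order of levels. Set against B3LYP-D3(BJ)/def2-SVP, ωB97X-D/def2-SVP//B3LYP-D3(BJ)/def2-SVP raises the barrier, counted from the separated molecules, by 5.0 kcal/mol, both in electronic energy in the gas phase. Set against B3LYP-D3(BJ)/def2-SVP, ωB97M-V/def2-TZVP//B3LYP-D3(BJ)/def2-SVP raises the barrier, counted from the separated molecules, by 7.2 kcal/mol, both in electronic energy in the gas phase.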